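Start with what stands on the reacting atoms in `CO[C:9]1=[C:4](C2CCC2)[CH2:1][O:6][C:2](=O)[CH2:7]1>>CO[C:9]([C:4](C1CCC1)=[CH2:1])=[CH2:7].O=[C:2]=[O:6]`. The six-membered ring holds C9 with a methoxy group, C4 with a cyclobutyl group, the methylene C1 bound to the ring oxygen O6, the carbonyl carbon C2, and the methylene C7 between C2 and C9. As drawn, from left to right, this step is a retro-hetero-Diels-Alder loss of carbon dioxide from a 3,6-dihydro-2-pyranone to a diene.

What has to change can be read from the two sides. C7-C2 breaks and C1-O6 breaks. O6-C2 rises to a double bond, and carbon dioxide leaves with C2 and O6. C7-C9 rises to a double bond, C4-C1 rises to a double bond, and C9-C4 drops to a single bond.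

A drawing carries no energy, and a careful reader asks for one. How high is the barrier at the level that found the structures? What do further levels give on those structures? How far does each differ? The saddle point and the minima on both sides were optimised at B3LYP-D3(BJ)/def2-SVP, and each further level here is a single point on those structures.

Unless something else is named, an energy here is an electronic energy at B3LYP-D3(BJ)/def2-SVP in the gas phase, and a barrier is counted from the reactant at its lowest located minimum. Before any single point, the step carries a barrier of 28.9 kcal/mol in electronic energy above the reactant at its lowest located minimum at B3LYP-D3(BJ)/def2-SVP in the gas phase. The first single point assigns it a barrier of 34.4 kcal/mol in electronic energy above the reactant at its lowest located minimum at M06-2X/6-311+G(d,p)//B3LYP-D3(BJ)/def2-SVP in the gas phase. The next one exchanges the basis set alone. It assigns the step a barrier of 35.4 kcal/mol in electronic energy above the reactant at its lowest located minimum at M06-2X/def2-TZVP//B3LYP-D3(BJ)/def2-SVP in the gas phase. A different functional comes next, on the first of those basis sets. With it, the step carries a barrier of 31.7 kcal/mol in electronic energy above the reactant at its lowest located minimum at ωB97X-D/6-311+G(d,p)//B3LYP-D3(BJ)/def2-SVP in the gas phase.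

What of the two sides themselves? Starting from the geometry's own level, the step has a -0.4 kcal/mol reaction energy in electronic energy between the separate, relaxed molecules of the two sides at B3LYP-D3(BJ)/def2-SVP in the gas phase. The first single point gives it a -2.1 kcal/mol reaction energy in electronic energy between the separate, relaxed molecules of the two sides at M06-2X/6-311+G(d,p)//B3LYP-D3(BJ)/def2-SVP in the gas phase. The exchanged basis set brings a -2.5 kcal/mol reaction energy in electronic energy between the separate, relaxed molecules of the two sides at M06-2X/def2-TZVP//B3LYP-D3(BJ)/def2-SVP in the gas phase. The remaining level gives a -2.4 kcal/mol reaction energy in electronic energy between the separate, relaxed molecules of the two sides at ωB97X-D/6-311+G(d,p)//B3LYP-D3(BJ)/def2-SVP in the gas phase.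

That leaves the last question: how far does each single point lie from the starting barrier? Take the levels in the same order. Going from B3LYP-D3(BJ)/def2-SVP to M06-2X/6-311+G(d,p)//B3LYP-D3(BJ)/def2-SVP, in electronic energy in the gas phase, raises the barrier, counted from the reactant at its lowest located minimum, by 5.5 kcal/mol. With the basis set exchanged, going from B3LYP-D3(BJ)/def2-SVP to M06-2X/def2-TZVP//B3LYP-D3(BJ)/def2-SVP, in electronic energy in the gas phase, raises the barrier, counted from the reactant at its lowest located minimum, by 6.5 kcal/mol. For the remaining level, going from B3LYP-D3(BJ)/def2-SVP to ωB97X-D/6-311+G(d,p)//B3LYP-D3(BJ)/def2-SVP, in electronic energy in the gas phase, raises the barrier, counted from the reactant at its lowest located minimum, by 2.8 kcal/mol.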